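`C[Si](C)(C)Oc1cc[n:3]cc1.[CH2:6]1[O:7][O:1]1`

Look at three bonds, N3-O7, O7-O1 and O7-C6, in the reaction as drawn: `C[Si](C)(C)Oc1cc[n:3]cc1.[CH2:6]1[O:7][O:1]1>>C[Si](C)(C)Oc1cc[n+:3]([O-:7])cc1.[CH2:6]=[O:1]`. The step drawn here, read from left to right, is an oxidation of a pyridine at nitrogen to its N-oxide by a dioxirane.

What stands on the left? One partner is a pyridine ring of six atoms, with N3 as its one nitrogen. On the ring carbon across from N3, an oxygen links the ring to a silicon that carries three methyl groups. N3 is bonded to its two ring neighbours and carries no formal charge. The other partner is the parent dioxirane: a three-membered ring of C6, O7 and O1, in which C6 carries two hydrogens.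

And on the right? One product is the pyridine N-oxide, and N3-O7 is its new bond. Which formal charges does it show? N3 carries a plus charge and O7 a minus charge. O7-O1 is lost and O7-C6 is lost, so the three-membered ring is open, and O7 passes from that ring to N3. What remains of the ring? C6 and O1 remain, and O1-C6 rises to a double bond. That second product is formaldehyde.

The two levels differ in how the energy is computed, not in the structures: the geometries are those of B3LYP-D3(BJ)/def2-SVP; the energies are electronic, in the gas phase; by reaction energy is meant the difference between the separate, relaxed molecules of the two sides. The reaction energy of this step is -31.7 kcal/mol at B3LYP-D3(BJ)/def2-SVP, -24.7 kcal/mol at ωB97M-V/def2-TZVP; the shift is +7.0 kcal/mol. Among the 36 steps counted for this class, the shift has a median of +6.8 kcal/mol, eight of ten from +6.2 kcal/mol to +7.7 kcal/mol; this step, not one of those counted, lies inside that span. As to a further step of the class, the reaction energy at ωB97M-V/def2-TZVP is estimated as the one at B3LYP-D3(BJ)/def2-SVP plus 6.8 kcal/mol, usually to within 0.9 kcal/mol (how far that span reaches from its median); it is the shift's spread that the margin measures: how near either level comes to the true value is another matter. Applied to this step, the rule turns -31.7 kcal/mol into -24.9 kcal/mol (plus 6.8 kcal/mol), where ωB97M-V/def2-TZVP gives -24.7 kcal/mol, 0.2 kcal/mol away, inside the margin; without the median shift the two values lie 7.0 kcal/mol apart.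

How often such an estimate holds was counted on some computed cases of the class; for further cases it may hold less often.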